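A: In `C/[N:1]=[C:7](\c1cc(F)cc(F)c1)[N:5]=[N+:9]=[N-:8]>>C[n:1]1[c:7](-c2cc(F)cc(F)c2)[n:5][n:9][n:8]1` the one bond to be made is N1-N8, and none is broken as drawn.

B: What happens to the remaining bonds of the reacting atoms?

A: C7-N5, N1-C7, N5-N9 and N9-N8 stay in place and change their order. N1 carries the methyl group and is doubly bonded to C7, which also holds the difluorophenyl ring. The azide unit stands on C7 through N5, with a formal positive charge on N9 and a formal negative charge on N8.

B: And the drawn product?

A: The product `Cn1nnnc1-c1cc(F)cc(F)c1` has a five-membered ring of four nitrogens and one carbon, and it carries no formal charges.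

B: What is the step called?

A: As drawn, from left to right, this step is an azide-tetrazole ring closure.

B: Where do the structures come from?

A: The saddle point and the minima on both sides were optimised at B3LYP-D3(BJ)/def2-SVP. Every other level is a single point on those geometries.

B: Then three things are open. How high is the barrier? How far does the number differ from one level to the next? And what is the reaction energy at each level?

A: We need the convention for the energies. Unless something else is named, an energy here is an electronic energy at B3LYP-D3(BJ)/def2-SVP in the gas phase, and a barrier is counted from the reactant at its lowest located minimum.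

B: Shifts before barriers, then. What comes of keeping the functional's name and changing the basis set?

A: In the calculation, going from B3LYP-D3(BJ)/def2-SVP to B3LYP-D3(BJ)/def2-TZVP//B3LYP-D3(BJ)/def2-SVP, in electronic energy in the gas phase, moves the barrier, counted from the reactant at its lowest located minimum, by 0.7 kcal/mol, which counts as about the same.

B: Now the second name in the list of levels, with its two basis sets.

A: Going from B3LYP-D3(BJ)/def2-SVP to M06-2X/6-31G(d)//B3LYP-D3(BJ)/def2-SVP, in electronic energy in the gas phase, raises the barrier, counted from the reactant at its lowest located minimum, by 1.5 kcal/mol. With the other basis set, going from B3LYP-D3(BJ)/def2-SVP to M06-2X/def2-TZVP//B3LYP-D3(BJ)/def2-SVP, in electronic energy in the gas phase, raises the barrier, counted from the reactant at its lowest located minimum, by 3.6 kcal/mol.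

B: And the third name, again with two basis sets?

A: Going from B3LYP-D3(BJ)/def2-SVP to ωB97X-D/6-311+G(d,p)//B3LYP-D3(BJ)/def2-SVP, in electronic energy in the gas phase, raises the barrier, counted from the reactant at its lowest located minimum, by 1.1 kcal/mol. With the other basis set, going from B3LYP-D3(BJ)/def2-SVP to ωB97X-D/def2-SVP//B3LYP-D3(BJ)/def2-SVP, in electronic energy in the gas phase, raises the barrier, counted from the reactant at its lowest located minimum, by 1.3 kcal/mol.

B: Now the barriers themselves, in the same order, with the geometry's own level at the head.

A: Keeping the structures of the saddle point and of the minima on both sides as B3LYP-D3(BJ)/def2-SVP gave them, the barrier in electronic energy above the reactant at its lowest located minimum in the gas phase is 13.2 kcal/mol at B3LYP-D3(BJ)/def2-SVP, 13.9 kcal/mol at B3LYP-D3(BJ)/def2-TZVP, 14.7 kcal/mol at M06-2X/6-31G(d), 16.8 kcal/mol at M06-2X/def2-TZVP, 14.3 kcal/mol at ωB97X-D/6-311+G(d,p) and 14.5 kcal/mol at ωB97X-D/def2-SVP.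

B: What about the reaction energies, taken in that order?

A: The calculation opens with a -17.8 kcal/mol reaction energy in electronic energy between the separate, relaxed molecules of the two sides at B3LYP-D3(BJ)/def2-SVP in the gas phase. Next comes a -16.2 kcal/mol reaction energy in electronic energy between the separate, relaxed molecules of the two sides at B3LYP-D3(BJ)/def2-TZVP//B3LYP-D3(BJ)/def2-SVP in the gas phase.

B: And the second name?

A: There the computed values are a -24.3 kcal/mol reaction energy in electronic energy between the separate, relaxed molecules of the two sides at M06-2X/6-31G(d)//B3LYP-D3(BJ)/def2-SVP in the gas phase and a -20.3 kcal/mol reaction energy in electronic energy between the separate, relaxed molecules of the two sides at M06-2X/def2-TZVP//B3LYP-D3(BJ)/def2-SVP in the gas phase.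

B: And the third?

A: For that one the step has a -22.1 kcal/mol reaction energy in electronic energy between the separate, relaxed molecules of the two sides at ωB97X-D/6-311+G(d,p)//B3LYP-D3(BJ)/def2-SVP in the gas phase and a -22.9 kcal/mol reaction energy in electronic energy between the separate, relaxed molecules of the two sides at ωB97X-D/def2-SVP//B3LYP-D3(BJ)/def2-SVP in the gas phase.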